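`C[C:8](=O)[O:7]/[CH:1]=[N:2]/c1ccccc1Cl`

An acetyl group on O7 and an ortho-chlorophenyl group on N2 sit at the reacting atoms of the step drawn as `C[C:8](=O)[O:7]/[CH:1]=[N:2]/c1ccccc1Cl>>C[C:8](=O)[N:2](c1ccccc1Cl)[CH:1]=[O:7]`. The step drawn here, read from left to right, is a Mumm rearrangement. The molecule on the left is an imine whose carbon, C1, carries one hydrogen and an acetoxy group and is double-bonded to N2. Its oxygen O7 links C1 to C8, the carbonyl carbon of the acetyl group, and C8 also bears a methyl group and a carbonyl oxygen. N2 is bonded to a carbon of the benzene ring, and the neighbouring ring carbon bears the chlorine. On this side N2 and C8 share no bond, and the atoms C1 and O7 stand between them in the chain. The molecule on the right is an imide, with three carbon substituents on N2: the acetyl carbon C8, the formyl carbon C1 and the chlorinated ring. O7 is now the carbonyl oxygen of the formyl group. New on the product side is N2-C8, and O7-C8 is lost, as C8 passes from O7 to N2. C1-O7 rises to a double bond, and C1-N2 drops to a single bond. The energies are electronic, in the gas phase; by reaction energy is meant the difference between the reactant and the product, each at its lowest located minimum; the two levels differ in how the energy is computed, not in the structures: the geometries are those of B3LYP-D3(BJ)/def2-SVP. For this step the calculation gives a reaction energy of -18.3 kcal/mol at B3LYP-D3(BJ)/def2-SVP and of -16.9 kcal/mol at ωB97M-V/def2-TZVP: the reaction energy shifts by +1.4 kcal/mol. Over 147 counted steps of this class, shifts run from +1.5 kcal/mol to +3.1 kcal/mol in eight cases of ten, with a median of +2.3 kcal/mol; among those counted, this step lies under that span. Given a further step of the class, the reaction energy at ωB97M-V/def2-TZVP is estimated as the one at B3LYP-D3(BJ)/def2-SVP plus 2.3 kcal/mol, allowing 0.8 kcal/mol, as far as that span reaches from the median; it is the shift's spread that the margin measures: how near either level comes to the true value is another matter. For this step the rule yields -18.3 kcal/mol plus 2.3 kcal/mol, that is -16.0 kcal/mol, against -16.9 kcal/mol at ωB97M-V/def2-TZVP, a gap of 0.9 kcal/mol, outside the margin.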